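`C[C:9](/[N:1]=[CH:8]\C)=[CH2:3]`

Which bonds have to be made and broken among C8, C3, C9 and N1 is read off the labelled reaction `C[C:9](/[N:1]=[CH:8]\C)=[CH2:3]>>C[C:9]1=[N:1][CH:8](C)[CH2:3]1`. What changes in this step is this: a carbon-carbon bond forms, a carbon-nitrogen single bond becomes a double bond, a carbon-carbon double bond becomes a single bond and a carbon-nitrogen double bond becomes a single bond; the class of this step holds steps that start from one molecule, taken from a public data set and computed anew, that share one pattern of such changes with it. In the steps of one class the same bonds change and the same ones share an atom; the members have at most 10 non-hydrogen atoms. The reactant `[CH2:3]=[C:9](C)/[N:1]=[CH:8]\C` is an open molecule whose four labelled atoms lie in a chain in the order C3, C9, N1, C8. C3 is a methylene end, doubly bonded to C9. C9 bears a methyl group and is singly bonded to N1. N1 carries no hydrogen and is doubly bonded to C8, which bears a methyl group and one hydrogen. Neither species as drawn carries a formal charge. C8-C3 forms between the two ends of the chain. C9-C3 drops to a single bond, C9-N1 rises to a double bond, and C8-N1 drops to a single bond. No bond breaks in this step. At the saddle point the reacting atoms form a ring of four atoms. The product `C[C:9]1=[N:1][CH:8](C)[CH2:3]1` holds a new four-membered ring with one double bond in it, between C9 and N1. C8 now bears its methyl group, its hydrogen and the ring bonds to N1 and C3, and C3 is a ring methylene. Both barriers are electronic energies in the gas phase, counted from the minimum at the reactant end of the path, on geometries from B3LYP-D3(BJ)/def2-SVP. At M06-2X/def2-TZVP this step's barrier is 44.1 kcal/mol, at ωB97M-V/def2-TZVP 42.3 kcal/mol: a move by -1.8 kcal/mol. Over 289 steps of the class, computed alike, that change has a median of -2.1 kcal/mol; its middle eight tenths run from -2.8 kcal/mol to -1.5 kcal/mol: this step lies inside that span. What carries over to a next step computed alike is the barrier at M06-2X/def2-TZVP plus the class's median, with an allowance of 0.7 kcal/mol, as an estimate of the barrier at ωB97M-V/def2-TZVP: eight of ten or more of the counted steps lay inside. Taken as it is, this step's barrier at M06-2X/def2-TZVP misses the one at ωB97M-V/def2-TZVP by 1.8 kcal/mol; once the median is added the distance is 0.3 kcal/mol (the sum: 42.0 kcal/mol): within the allowance. This step is one of the 289 steps counted.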